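In the diene `COC/[CH:6]=[CH:2]/[CH:8]=[CH:9]/C` the reacting chain runs from C6 to C9: C6 carries a methoxymethyl group, C9 carries a methyl group, and C2 and C8 between them each bear one hydrogen. In the partner `c1coc([CH:3]=[O:1])n1` the carbonyl carbon C3 sits directly on the oxazole ring, at the ring carbon between its oxygen and its nitrogen, and O1 is the carbonyl oxygen. The step as drawn is `COC/[CH:6]=[CH:2]/[CH:8]=[CH:9]/C.c1coc([CH:3]=[O:1])n1>>COC[C@H:6]1[CH:2]=[CH:8][C@@H:9](C)[C@@H:3](c2ncco2)[O:1]1`. As drawn, from left to right, this step is a hetero-Diels-Alder reaction of a diene with a heterodienophile. The new bonds are C9-C3 and C6-O1, which join the two ends of the diene to the carbonyl group, and a ring of six atoms closes through C6, C2, C8, C9, C3 and O1. In the product C8-C2 rises to a double bond, while C9-C8, C2-C6 and C3-O1 drop to single bonds.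

The saddle point and the minima on both sides were optimised at B3LYP-D3(BJ)/def2-SVP in the gas phase, and every other level here is a single point on those geometries. At the saddle point the reacting atoms form a ring of six atoms, and the transition state is endo. How high is the barrier to this ring closure, and how far does that number differ from level to level? What does the reaction energy come to at each level?

Unless something else is named, an energy here is an electronic energy at B3LYP-D3(BJ)/def2-SVP in the gas phase and a barrier is counted from the separated molecules. For the cycloaddition partners above, the calculation places the saddle point at a barrier of 11.5 kcal/mol at B3LYP-D3(BJ)/def2-SVP in the gas phase, in electronic energy, above the separated molecules. A single point on those geometries returns a barrier of 11.5 kcal/mol at B3LYP-D3(BJ)/6-31G(d)//B3LYP-D3(BJ)/def2-SVP in the gas phase, in electronic energy, above the separated molecules. A further single point on them brings a barrier of 9.7 kcal/mol at PBE0-D3(BJ)/def2-SVP//B3LYP-D3(BJ)/def2-SVP in the gas phase, in electronic energy, above the separated molecules.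

Now the energy of the product side against the reactants. The optimised minima come out with a reaction energy of -23.6 kcal/mol at B3LYP-D3(BJ)/def2-SVP in the gas phase, in electronic energy, between the separate, relaxed molecules of the two sides. The first single point on them returns a reaction energy of -23.4 kcal/mol at B3LYP-D3(BJ)/6-31G(d)//B3LYP-D3(BJ)/def2-SVP in the gas phase, in electronic energy, between the separate, relaxed molecules of the two sides. The second one brings a reaction energy of -31.2 kcal/mol at PBE0-D3(BJ)/def2-SVP//B3LYP-D3(BJ)/def2-SVP in the gas phase, in electronic energy, between the separate, relaxed molecules of the two sides.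

What remains is the shift of the barrier against the level of the geometry, taken in the same order. Going from B3LYP-D3(BJ)/def2-SVP to B3LYP-D3(BJ)/6-31G(d)//B3LYP-D3(BJ)/def2-SVP, in electronic energy in the gas phase, moves the barrier, counted from the separated molecules, by 0.0 kcal/mol: the two values count as about the same. In the last comparison, going from B3LYP-D3(BJ)/def2-SVP to PBE0-D3(BJ)/def2-SVP//B3LYP-D3(BJ)/def2-SVP, in electronic energy in the gas phase, lowers the barrier, counted from the separated molecules, by 1.8 kcal/mol.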